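Good morning, everyone; start with the bonds that have to change in this step, `Fc1c(F)c(F)c([C:9]2([C:4](=[O:7])[N-:3][Br:2])CCC2)c(F)c1F>>Fc1c(F)c(F)c([C:9]2([N:3]=[C:4]=[O:7])CCC2)c(F)c1F.[Br-:2]`. C9-N3 forms, C9-C4 breaks and N3-Br2 breaks. As drawn, from left to right, this step is a Hofmann rearrangement of an N-haloamide anion to an isocyanate and a halide ion.

Now read the drawing with me. N3 carries the negative charge and holds Br2, and C4 joins N3 to C9. The carbon ring in the drawing has four members. C9 belongs to that ring and also bears the pentafluorophenyl ring. So C9 has to move from C4 to N3, and Br2 leaves as the bromide ion. As drawn, C4-N3 rises to a double bond.

What is open for you? How high is the saddle point between these two ends? And how does that one number read once you vary the kind of energy, the level and the medium?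

We need a convention for the answer: what follows is electronic energy at ωB97M-V/def2-TZVP on geometries from B3LYP-D3(BJ)/ma-def2-SVP (with p functions on hydrogen) in a conductor-like polarizable continuum model of water, with each barrier counted from the reactant at its lowest located minimum, wherever nothing else is named; the geometries were optimised in that medium too. For this step, the calculation finds a barrier of 23.8 kcal/mol above the reactant at its lowest located minimum, in electronic energy at ωB97M-V/def2-TZVP//B3LYP-D3(BJ)/ma-def2-SVP (with p functions on hydrogen) in a conductor-like polarizable continuum model of water.

What about zero-point energy? You then get a barrier of 22.0 kcal/mol above the reactant at its lowest located minimum, in electronic energy with zero-point energy at ωB97M-V/def2-TZVP//B3LYP-D3(BJ)/ma-def2-SVP (with p functions on hydrogen) in a conductor-like polarizable continuum model of water. And enthalpy? Here the step shows a barrier of 22.3 kcal/mol above the reactant at its lowest located minimum, in enthalpy at ωB97M-V/def2-TZVP//B3LYP-D3(BJ)/ma-def2-SVP (with p functions on hydrogen) in a conductor-like polarizable continuum model of water. Free energy comes next, and you find a barrier of 21.0 kcal/mol above the reactant at its lowest located minimum, in free energy (harmonic, 1 atm) at ωB97M-V/def2-TZVP//B3LYP-D3(BJ)/ma-def2-SVP (with p functions on hydrogen) in a conductor-like polarizable continuum model of water.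

What are low modes after Grimme? Each vibration receives an entropy between that of a harmonic oscillator and that of a free rotor, the softer the vibration, the closer to the rotor, while zero-point energy and enthalpy stay harmonic. This treatment gives a barrier of 21.3 kcal/mol above the reactant at its lowest located minimum, in free energy (low modes after Grimme, 1 atm) at ωB97M-V/def2-TZVP//B3LYP-D3(BJ)/ma-def2-SVP (with p functions on hydrogen) in a conductor-like polarizable continuum model of water.

And the standard state? With harmonic modes, you have a barrier of 21.0 kcal/mol above the reactant at its lowest located minimum, in free energy (harmonic, 1 M) at ωB97M-V/def2-TZVP//B3LYP-D3(BJ)/ma-def2-SVP (with p functions on hydrogen) in a conductor-like polarizable continuum model of water. With low modes after Grimme, you have a barrier of 21.3 kcal/mol above the reactant at its lowest located minimum, in free energy (low modes after Grimme, 1 M) at ωB97M-V/def2-TZVP//B3LYP-D3(BJ)/ma-def2-SVP (with p functions on hydrogen) in a conductor-like polarizable continuum model of water.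

Now take the same geometries and set the levels side by side: the barrier in electronic energy above the reactant at its lowest located minimum in a conductor-like polarizable continuum model of water, always with the saddle point and the minima on both sides as optimised at B3LYP-D3(BJ)/ma-def2-SVP (with p functions on hydrogen), comes to 18.1 kcal/mol at B3LYP-D3(BJ)/ma-def2-SVP (with p functions on hydrogen), 16.4 kcal/mol at B3LYP-D3(BJ)/def2-TZVP, 22.9 kcal/mol at ωB97X-D/def2-TZVP and 23.8 kcal/mol at ωB97M-V/def2-TZVP.

What about the medium? Going from the gas phase to a conductor-like polarizable continuum model of dichloromethane at B3LYP-D3(BJ)/ma-def2-SVP (with p functions on hydrogen), both on the geometries optimised in a conductor-like polarizable continuum model of water, in electronic energy, lowers the barrier, counted from the reactant at its lowest located minimum, by 3.2 kcal/mol. Next, going from the gas phase to a conductor-like polarizable continuum model of acetonitrile at B3LYP-D3(BJ)/ma-def2-SVP (with p functions on hydrogen), both on the geometries optimised in a conductor-like polarizable continuum model of water, in electronic energy, lowers the barrier, counted from the reactant at its lowest located minimum, by 3.9 kcal/mol. Then going from the gas phase to a conductor-like polarizable continuum model of water at B3LYP-D3(BJ)/ma-def2-SVP (with p functions on hydrogen), both on the geometries optimised in a conductor-like polarizable continuum model of water, in electronic energy, lowers the barrier, counted from the reactant at its lowest located minimum, by 4.0 kcal/mol.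

Where does the step lead?

The path shows a reaction energy of -41.7 kcal/mol between the minima at the two ends of the path, in electronic energy at B3LYP-D3(BJ)/ma-def2-SVP (with p functions on hydrogen) in a conductor-like polarizable continuum model of water.

It also shows a reaction energy of -39.2 kcal/mol between the minima at the two ends of the path, in electronic energy at ωB97M-V/def2-TZVP//B3LYP-D3(BJ)/ma-def2-SVP (with p functions on hydrogen) in a conductor-like polarizable continuum model of water.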